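Let us start with what the forecaster could see, and what not. It saw the drawn structures, the list of bonds that change, the method and the medium. It saw no energy, no length and no bond order from the calculation. You are in the same position for the next few minutes, so look at the reactant `C[C:5](C)=[N:6]/[C:9](N)=[CH:1]/C` with me.

What is there to read off? C5 carries two methyl groups and is doubly bonded to N6. N6 is singly bonded to C9, which bears the amino group. C9 is doubly bonded to C1, and C1 carries a methyl group. Now look at the product `C[C:5]1(C)[N:6]2[C:9]1(N)[CH:1]2C`. C9-C5 forms and C1-N6 forms. In the drawing, C9-C1 drops to a single bond, and C5-N6 drops to a single bond as well. The product has two three-membered rings, and they share the bond between N6 and C9.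

How did the forecaster get from there to a barrier? The forecaster reasoned that both pi bonds are given up for two sigma bonds inside a tight cage. It thought that the closure would be a thermally disfavoured one, so the climb should be steep. The forecaster argued that the amino group stabilises the open form by conjugation, and that losing this on closure should push the barrier up further. What did it say of the saddle point? The forecaster assumed a product lying above the reactant in energy, so it expected a late transition state. Both new bonds should by then be shortened from nonbonded distances, it thought, but should still be beyond their final values. The forecaster expected the carbon-carbon contact to be the shorter of the two.

Now to the calculation, and geometry comes before energy. In the optimised saddle point the reacting atoms form a ring of four atoms, and the structure has a single imaginary frequency of 265i cm-1. How close have the two carbon atoms come? You find C9-C5 measuring 1.61 Å at the transition state, against C9-C5 measuring 1.49 Å at the product end of the path. On this distance, the blind forecast of 1.95 Å for C9-C5 at the transition state was 0.34 Å too long. And the other contact? Here the saddle point shows C1-N6 measuring 2.27 Å, while the closed cage has C1-N6 measuring 1.48 Å at the product end of the path. The blind forecast of 2.05 Å for C1-N6 at the transition state was 0.22 Å too short.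

A length tells you where the atoms are; how much bond is there is a separate question. A word on terms: by bond order is meant the Wiberg bond order in the IAO basis, by charge the IAO charge, at B3LYP-D3(BJ)/def2-SVP. Counted that way, C9-C5 stands at 74% of its change in bond order at the transition state, and C1-N6 stands at 44% of its change in bond order. Put the pair on one scale and on average the two forming bonds stand at 59% of their change in bond order. As to where the saddle point lies on the path, the blind forecast that the transition state would be late does not hold: this is a central transition state.

How high is the climb? You need the convention once: the level is ωB97M-V/def2-TZVP//B3LYP-D3(BJ)/def2-SVP in the gas phase and the energies are given in electronic energy, unless something else is named; a barrier is counted from the minimum at the reactant end of the path. The two ends of the path are separated by a 29.0 kcal/mol reaction energy in electronic energy between the minima at the two ends of the path at ωB97M-V/def2-TZVP//B3LYP-D3(BJ)/def2-SVP in the gas phase. For the saddle point itself, the geometry level yields a barrier in electronic energy above the minimum at the reactant end of the path at B3LYP-D3(BJ)/def2-SVP in the gas phase that comes to 69.6 kcal/mol. A second functional on the same geometries leads to a barrier in electronic energy above the minimum at the reactant end of the path at M06-2X/def2-TZVP//B3LYP-D3(BJ)/def2-SVP in the gas phase that comes to 68.3 kcal/mol. The third treatment arrives at a barrier in electronic energy above the minimum at the reactant end of the path at ωB97M-V/def2-TZVP//B3LYP-D3(BJ)/def2-SVP in the gas phase that comes to 68.6 kcal/mol. For that quantity, the blind forecast of 64.0 kcal/mol for the barrier in electronic energy above the minimum at the reactant end of the path at ωB97M-V/def2-TZVP//B3LYP-D3(BJ)/def2-SVP in the gas phase was 4.6 kcal/mol too low.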